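Compound P, `c1c[cH:6][c:8](-[c:7]2[cH:1]cc(OC)c[c:4]2OC)[c:5]2c1n(CC(O)=O)c([o:3]2)=O`, consists of a dimethoxybenzene ring joined through the single bond C8-C7 to the benzene ring of a benzoxazolone. Compound Q, `Nc1c(C(NCCC)=O)n[n:15][c:11]2[c:16]([cH:13]ccc21)-[c:12]1[cH:9]ncc[c:14]1OC`, consists of a methoxypyridine ring joined through the single bond C16-C12 to the benzene ring of a cinnoline. Each shows the passage of two joined aromatic rings through a common plane. Around the axis, C8, C7, C16 and C12 are all aromatic carbons, and the drawings share a pattern: the ring carbons flanking each end of the bond carry the same set of neighbours, with a methoxy group on the monocyclic partner and a fusion carbon on the bicyclic partner. The origin of both geometries and energies is a neural network potential, OrbMol v2. The difference at the axis lies in the heteroatom held at that fusion position: O3 of the oxazolone ring is bonded to C5 in the first drawing, whereas N15 of the pyridazine ring is bonded to C11 in the second, and the partner ring of the second drawing carries a ring nitrogen bonded to C9. The potential was fitted to ωB97M-V/def2-TZVPD. Beyond the moving part of compound P, the second methoxy group stands para to C7, and the nitrogen of the oxazolone ring, bonded to the fusion carbon beside C5, bears an acetic acid chain. Next to the axis of compound P, C4 bears a methoxy group, C1 bears a hydrogen, C5 belongs to a fused ring and C6 bears a hydrogen. Going through the plane brings C5 of compound P past C1 and C6 past C4. The twist about C8-C7 of compound P moves from about 50° through 0° at the saddle point to about 50°. Where C5 of compound P passes C1, O3···H1 closes to 2.02 Å at the saddle. Energies are gas-phase electronic energy, counted from the starting form. The turn requires a climb of 4.7 kcal/mol to the saddle point for compound P. One starting conformer of each molecule was followed. The end minus the start of compound P comes to 0.1 kcal/mol, and the two count as level. Compound Q carries its remaining groups on the pyridazine ring: an amino group stands on the carbon bonded to the fusion carbon beyond C11, and a propyl amide stands on the next carbon along, both at a distance from C16. Next to the axis of compound Q, C11 belongs to a fused ring, C13 bears a hydrogen, C14 bears a methoxy group and C9 bears a hydrogen. In the flat form of compound Q C11 lines up with C9, and C13 with C14. Before the turn the angle between the two ring planes of compound Q is about 60°, at the transition state 0°, after the turn about 60°. Where C11 of compound Q passes C9, N15···H9 closes to 1.98 Å at the saddle. Crossing the plane here takes a climb of 10.3 kcal/mol to the saddle point for compound Q. The end minus the start of compound Q is 0.0 kcal/mol, too little to call one the lower. A single saddle point was located per molecule, and more may exist. Set side by side, the pair presents the same flanking pattern with a different fused ring at the axis, the oxazolone against the pyridazine. Compound P passes over a barrier 5.6 kcal/mol lower than that of compound Q. The acetic acid chain and the para methoxy group stand on compound P alone, the amino group, the propyl amide and the pyridine nitrogen on compound Q alone. The molecules differ in more than the groups beside the axis.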